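`C/[N:2]=[N+:9](\C)[N-:5]C(=O)C(F)(F)F.c1csc([C:1]#[CH:7])c1`

The forecaster thought of the negatively charged nitrogen N5 on seeing this drawing: `C/[N:2]=[N+:9](\C)[N-:5]C(=O)C(F)(F)F.c1csc([C:1]#[CH:7])c1>>C[N:2]1[N:9](C)[N:5](C(=O)C(F)(F)F)[CH:7]=[C:1]1c1cccs1`. The step drawn here, read from left to right, is a 1,3-dipolar cycloaddition of an azimine to an alkyne. Partner A is `C/[N:2]=[N+:9](\C)[N-:5]C(=O)C(F)(F)F`, which bears N2, N5 and N9, and partner B is `[CH:7]#[C:1]c1cccs1`, which bears C1 and C7. Partner A is a chain of three nitrogens. N2 carries a methyl group and a double bond to N9, N9 carries a second methyl group and the positive charge, and N5 carries the negative charge and the trifluoroacetyl group. Partner B ends in a triple bond, with the thienyl ring on C1 and a hydrogen on C7. Two new bonds, N2-C1 and N5-C7, close a five-membered ring.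

The forecaster expected N5 to act as the nucleophilic end and to reach for C7. It reasoned that the thienyl ring on C1 would polarise C7 positive, which is probably mistaken, as this electron-rich ring tends to push π electron density towards C7. That pairing should be the shorter one at the transition state. The forecaster expected N2-C1 to stay longer, with a methyl-bearing nitrogen meeting a carbon shielded by the thienyl ring. It guessed a length for each bond on that reasoning.

For the barrier, the forecaster reasoned that the trifluoroacetyl group should lower the empty orbital of partner A and that the thienyl ring should raise the filled orbital of partner B. It expected the two partners to be a reasonably matched pair. Against that, it expected a cost from the loss of conjugation in both partners. It guessed a barrier from that balance, counted from the complex of the two partners. The forecaster pictured both forming bonds still beyond bonding distance but committed at the transition state, and it judged that geometry central.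

Now the calculation, beginning with the geometry. The path runs in one stage. The optimised saddle point has an N5-C7 distance of 2.04 Å at the transition state. The forecast of 2.15 Å for N5-C7 was 0.11 Å too long, which counts as a hit. The other forming bond comes next, with an N2-C1 distance of 2.28 Å. The forecast of 2.35 Å for N2-C1 was 0.07 Å too long, which counts as a hit. In the finished ring the calculation has an N2-C1 distance of 1.44 Å at the product end of the path and an N5-C7 distance of 1.42 Å.

Next comes the energy. What follows is electronic energy at ωB97X-D/def2-TZVP on geometries from B3LYP-D3(BJ)/def2-SVP in the gas phase wherever nothing else is named, with each barrier counted from the complex of the two partners. Bending the molecules into their saddle-point shapes is a real cost here: the 12.6 kcal/mol of electronic energy to distort partner A, the 9.1 kcal/mol of electronic energy to distort partner B and the electronic interaction energy of -16.4 kcal/mol between them add up to the barrier of 5.3 kcal/mol in electronic energy above the separated molecules at B3LYP-D3(BJ)/def2-SVP in the gas phase. Over the whole step the computed figure is a -56.2 kcal/mol reaction energy in electronic energy between the minima at the two ends of the path at ωB97X-D/def2-TZVP//B3LYP-D3(BJ)/def2-SVP in the gas phase. For the climb itself, the calculation gives a barrier of 20.4 kcal/mol in electronic energy above the complex of the two partners at ωB97X-D/def2-TZVP//B3LYP-D3(BJ)/def2-SVP in the gas phase. The blind forecast of 18.0 kcal/mol for the barrier in electronic energy above the complex of the two partners at ωB97X-D/def2-TZVP//B3LYP-D3(BJ)/def2-SVP in the gas phase was 2.4 kcal/mol too low.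

That leaves the look of the saddle point. Bond orders are Wiberg bond orders in the IAO basis and charges are IAO charges, at B3LYP-D3(BJ)/def2-SVP. How far have the bonds come there? The two new contacts show an N5-C7 bond order of 0.37 at the transition state and an N2-C1 bond order of 0.27. N2-C1 stands at 26% of its change in bond order, and N5-C7 stands at 35% of its change in bond order. In the old framework the structure has an N2-N9 bond order of 1.37, an N9-N5 bond order of 1.19 and a C1-C7 bond order of 2.40. The pair of new bonds comes with a synchronicity of 0.85 at the transition state. On average the two forming bonds stand at 30% of their change in bond order at the transition state. The blind forecast that the transition state would be central does not hold: the transition state is early.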